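The structure to be examined is `C[C@H:1]1Cc2nc(COc3ccccc3)oc2[CH2:5][N:4]1[C:2]([c:3]1ccc(F)c[cH:7]1)=[O:6]`. Reading from the far end, a phenyl ring is bonded through an ether oxygen and a methylene group to an oxazole. That oxazole shares an edge with a second ring, which runs through C5, N4 and C1, and C1 carries a methyl group. N4 is the ring nitrogen, and outside the ring it is bonded to C2, which holds the carbonyl oxygen O6 and C3 of a fluorophenyl ring. The moving part sits here, at C2-N4. No bond forms or breaks: this is a rotation around the bond from carbon to nitrogen of a tertiary amide. The atoms C5 and C1 ride on the nitrogen end of that bond, and O6 and C3 ride on the carbon end. A neural network potential named OrbMol v2 provided the coordinates and energies.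

The forecaster reasoned that at the top the nitrogen lone pair would lie in the carbonyl plane, its donation into the carbonyl lost, with the nitrogen turning pyramidal and the axis stretching. The forecaster judged that this amide would cost less to rotate than a dialkyl amide, as the aryl group at C3 already competed with the nitrogen for the carbonyl and sat twisted out of the amide plane in the crowded minimum. Ring strain and the methyl on C1 were taken to ease the top somewhat, and the gas phase offered no polar stabilisation of the planar amide. The two rotamers were seen to differ only in which ring carbon faced O6 and which faced the aryl group. C5, slightly acidic beside the oxazole, was thought to enjoy a favourable contact with O6 at the outset, while at the finish the small methylene faced the aryl group and the branched C1 faced the oxygen. With the methyl taken as axial and out of the way, the preferences seemed to cancel almost entirely, and the forecaster leaned slightly towards the finish, with the bulkier carbon beside the smaller oxygen.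

The potential was trained to match ωB97M-V in def2-TZVPD. What does the calculation give for the axis? C2-N4 runs from 1.37 Å at the outset to 1.44 Å at the top and to 1.37 Å at the finish. The forecast of 1.44 Å for the axis at the transition state met the computed value. The total of the bond angles around N4 is 356° at the outset, about 340° at the top and 356° at the finish. C2-O6 goes from 1.22 Å through 1.21 Å at the top to 1.22 Å. At the outset C2-C3 is 1.50 Å, at the top 1.49 Å, at the finish 1.50 Å. The group joined through C2-C3 turns as well: the tilt about C2-C3, counted from flat, reads about 0° at the top, against about 45° at the outset and about 45° at the finish. The torsion O6-C2-N4-C5 reads 69° at the top, against about 5° at the outset and about 155° at the finish, and at the top the torsion O6-C2-N4-C1 comes to -62°; it is about -155° at the outset and about -5° at the finish. At the top C5 and C1 straddle the carbonyl plane and lean toward O6. C5 and C1 trade places: C5 is on the side of O6 at the outset, C1 at the finish.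

How much does the turn cost? The scale is gas-phase electronic energy, from the starting form. The computation shows a barrier of 12.5 kcal/mol. The path started from one initial conformer. The same path yields 11.2 kcal/mol for the reverse step. The end lies 1.3 kcal/mol above the start. The guess for the barrier, 13.5 kcal/mol, turned out 1.0 kcal/mol too high. The guess for the end minus the start, -0.2 kcal/mol, ended up 1.5 kcal/mol too low. A last remark concerns the path itself. Only one of the two paths over the top was calculated.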